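Chlorine on one reacting carbon, an acetyl group on a second and an isopropyl group on a third: those are the groups at the reacting atoms in `Cl[C:2]#[N+:7][O-:1].CC(=O)/[CH:8]=[CH:4]/C(C)C>>CC(=O)[C@H:8]1[O:1][N:7]=[C:2](Cl)[C@@H:4]1C(C)C`. The step drawn here, read from left to right, is a 1,3-dipolar cycloaddition of a nitrile oxide to an alkene.

Take the nitrile oxide. Its core is three atoms in a row: O1 carries a formal negative charge and is singly bonded to N7, which carries a formal positive charge, and N7 is triply bonded to C2. C2 has chlorine as its one substituent and bears no hydrogen. The other molecule is an enone, drawn with its two substituents trans across the double bond between C4 and C8. C8 bears one hydrogen and the acetyl group, whose carbonyl carbon is bonded directly to it. C4 bears one hydrogen and the isopropyl group, attached through that group's branching carbon.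

The two ends of the three-atom core, O1 and C2, are the atoms that meet the alkene. Two bonds form: C2-C4 joins the carbon bearing chlorine to the carbon bearing the isopropyl group, and O1-C8 joins the oxygen to the carbon bearing the acetyl group. In the same step C2-N7 drops to a double bond and C4-C8 drops to a single bond. The transition state has the reacting atoms in a ring of five atoms, and the acetyl group's carbonyl lies s-cis to the reacting C4-C8 double bond.

The product holds a new five-membered ring with no formal charges. In it, C2 bears chlorine and a double bond to N7, while C4 and C8 are stereocentres that still bear the isopropyl and acetyl groups.

Geometries from B3LYP-D3(BJ)/def2-SVP; on them electronic energies in the gas phase, barriers from the complex of the two partners. Counted from the separated molecules this step's barrier at B3LYP-D3(BJ)/def2-SVP is 0.6 kcal/mol: the two first bind to a complex 7.5 kcal/mol below them, and it is from that complex that the climb to the saddle point starts; so the barriers here count from it. Keep basis-set superposition in mind: with a double-zeta basis, partners that sit close use each other's basis functions, so the complex and the saddle point both come out a few kcal/mol too low relative to the separated molecules. Between B3LYP-D3(BJ)/def2-SVP and B3LYP-D3(BJ)/def2-TZVP this step's barrier moves by +1.1 kcal/mol: from 8.1 kcal/mol to 9.2 kcal/mol. Eight of ten of the 1,474 steps of its class computed alike show a move between +0.1 kcal/mol and +1.2 kcal/mol, with a median of +0.7 kcal/mol: this step lies inside that span. For a next step of this class computed alike: add the class's median to the barrier at B3LYP-D3(BJ)/def2-SVP and allow for 0.6 kcal/mol: in eight of ten or more of these steps the sum lay that near the barrier at B3LYP-D3(BJ)/def2-TZVP. On this step itself 8.1 kcal/mol with the median added gives 8.8 kcal/mol, 0.4 kcal/mol from the 9.2 kcal/mol at B3LYP-D3(BJ)/def2-TZVP: within that allowance; with nothing added the two barriers lie 1.1 kcal/mol apart; this step is one of the 1,474 steps counted.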